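Notes for later.

`CC[B:4](CC)[CH2:2][C:7](c1ccncc1)=[O:1]>>CC[B:4](CC)[O:1][C:7](c1ccncc1)=[CH2:2]`

`CC[B:4](CC)[CH2:2][C:7](C1OCCO1)=[O:1]>>CC[B:4](CC)[O:1][C:7](C1OCCO1)=[CH2:2]`

Each of the two reactions drawn here, read from left to right, is a 1,3-shift of boron from carbon to oxygen in an alpha-boryl ketone.

The single change between the two structures is the group on C7: the 4-pyridyl member has a 4-pyridyl ring there, and the 1,3-dioxolan-2-yl member has a 1,3-dioxolan-2-yl ring. The pyridine ring is a six-membered aromatic ring with one nitrogen, attached through the carbon opposite that nitrogen. The dioxolane ring is a saturated five-membered ring with two oxygens, attached through the carbon between them.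

Everything else in the drawings is the same. Each reactant is a ketone: C7 is the carbonyl carbon, double-bonded to O1 and single-bonded to the methylene carbon C2. C2 carries boron, B4, which also has two ethyl groups. In both reactions B4-O1 forms and B4-C2 breaks. C2-C7 rises to a double bond, and C7-O1 drops to a single bond.

The changed group sits directly on C7, the atom between C2 and O1. C7 forms and breaks no bond as drawn, but both of its bonds within the reacting unit change from single to double or double to single. Neither ring forms or breaks a bond in either reaction.

Each product is a boron enolate: C2 is now a terminal methylene double-bonded to C7, and O1 links C7 to B4, which still has its two ethyl groups.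

At 1.0 kcal/mol or less a gap counts as too close to call; all barriers here come from one level, B3LYP-D3(BJ)/def2-SVP, in the gas phase; a barrier means, for both members, the height above the reactant at its lowest located minimum; no structure is optimised anew for the other kind of energy: geometries and harmonic frequencies are those of B3LYP-D3(BJ)/def2-SVP; the free energies are for 298.15 K, each molecule taken as an ideal gas at 1 atm.

In electronic energy one finds a barrier of 9.0 kcal/mol for the 4-pyridyl member and of 15.7 kcal/mol for the 1,3-dioxolan-2-yl member; the gap is 6.7 kcal/mol, and the lower barrier is the 4-pyridyl member's.

In free energy, the 4-pyridyl member has a barrier of 11.0 kcal/mol and the 1,3-dioxolan-2-yl member one of 13.9 kcal/mol, a gap of 2.9 kcal/mol with the 4-pyridyl member as the lower.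

The barriers move by +2.0 kcal/mol for the 4-pyridyl member and by -1.8 kcal/mol for the 1,3-dioxolan-2-yl member between electronic energy and free energy: the gap (the 1,3-dioxolan-2-yl member's barrier less the 4-pyridyl member's) goes from +6.7 kcal/mol to +2.9 kcal/mol and so moves by 3.8 kcal/mol.

Taking the counted pairs of the class together, 30 pairs of 35 reactions, a barrier's move has a median size of 1.4 kcal/mol, a gap's move one of 1.0 kcal/mol, and eight of ten gaps move by no more than 2.0 kcal/mol; of the 23 pairs with a called gap in electronic energy the order is the same in free energy for 19, the other way round for none and too close to call for 4; this pair is one of those counted.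

Should a further pair of this class come up, the gap in free energy is usually found within 2.0 kcal/mol of the gap in electronic energy; against a gap's 1.0 kcal/mol, a barrier's own median move is 1.4 kcal/mol: more, but not twice as much; what is counted is what the change of the kind of energy does to a pair's gap, not the error of the harmonic treatment.

This pair's own move of the gap, 3.8 kcal/mol, lies beyond the 2.0 kcal/mol that covers eight cases of ten; the 4-pyridyl member has the lower barrier in electronic energy and in free energy alike: the order holds.

How often such an estimate holds was counted on some computed cases of the class; for further cases it may hold less often.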